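Read from left to right, `C[C:2]1=[CH:7][CH2:8][CH2:10][CH:4]=[C:13]1c1ccccn1.Cl[C:9]#[CH:12]>>C[c:2]1[cH:7][cH:8][cH:10][cH:4][c:13]1-c1ccccn1.Cl[CH:9]=[CH2:12]` sets a six-membered carbon ring against an alkyne with chlorine on one end. In the ring, C8 and C10 are neighbouring methylene carbons, and each holds a hydrogen that moves: H8 on C8, H10 on C10. Neither of these carbons bears a substituent. The two ring double bonds, C2-C7 and C4-C13, flank them, with C7 bonded to C8 and C4 bonded to C10, and the single bond C2-C13 joins the two double bonds. C2 carries the methyl group, and C13 carries the pyridyl group, bound through the carbon next to its nitrogen. Each substituent therefore stands two ring bonds away from the nearest methylene carbon. On the alkyne, C9 bears the chlorine and C12 its own hydrogen.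

On the right of the arrow, the ring is a benzene ring with the methyl and pyridyl groups on neighbouring carbons, and the alkyne has become an alkene with chlorine on C9. H8-C8 and C10-H10 break; H8-C12 and H10-C9 form. C12-C9 is drawn triple on the left and double on the right.

As drawn, from left to right, this step is a transfer of two hydrogens from a cyclohexadiene to an alkyne, drawn as one step.

How high is the saddle point between these two ends? From which point is that height counted, and how does it depend on the method applied to the same geometries? Which of the resulting numbers deserves the name "the barrier" is a matter of convention, and the convention has to be stated. For what follows, the level is ωB97M-V/def2-TZVP//B3LYP-D3(BJ)/def2-SVP in the gas phase, the energies are given in electronic energy and a barrier is counted from the separated molecules, unless something else is named. The step carries a barrier of 33.2 kcal/mol at ωB97M-V/def2-TZVP//B3LYP-D3(BJ)/def2-SVP in the gas phase, in electronic energy, above the separated molecules.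

The two partners also form a complex, a minimum at the reactant end of the path, and that minimum is a starting point of its own. The same saddle point has a barrier of 36.5 kcal/mol at ωB97M-V/def2-TZVP//B3LYP-D3(BJ)/def2-SVP in the gas phase, in electronic energy, above the complex of the two partners. How far apart do the two zeros lie at the level of the geometries?

Counted from the complex of the two partners the barrier in electronic energy at B3LYP-D3(BJ)/def2-SVP in the gas phase is 5.0 kcal/mol higher than counted from the separated molecules. The depth of the complex is no sharp number here: in a double-zeta basis close partners borrow each other's basis functions, and that lowers both the complex and the transition state by a few kcal/mol against the separated molecules.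

The next question concerns the method alone: the structures stay fixed, and only their energies are evaluated anew. The barrier in electronic energy above the separated molecules in the gas phase, always with the saddle point and the minima on both sides as optimised at B3LYP-D3(BJ)/def2-SVP, comes to 22.4 kcal/mol at B3LYP-D3(BJ)/def2-SVP, 25.8 kcal/mol at B3LYP-D3(BJ)/def2-TZVP, 31.1 kcal/mol at M06-2X/6-31G(d), 31.2 kcal/mol at ωB97X-D/def2-TZVP and 33.2 kcal/mol at ωB97M-V/def2-TZVP.

Each comparison that comes next is read against the level of the geometries. One of them keeps the functional: going from B3LYP-D3(BJ)/def2-SVP to B3LYP-D3(BJ)/def2-TZVP//B3LYP-D3(BJ)/def2-SVP, in electronic energy in the gas phase, raises the barrier, counted from the separated molecules, by 3.4 kcal/mol. The two others replace it: going from B3LYP-D3(BJ)/def2-SVP to M06-2X/6-31G(d)//B3LYP-D3(BJ)/def2-SVP, in electronic energy in the gas phase, raises the barrier, counted from the separated molecules, by 8.7 kcal/mol, and going from B3LYP-D3(BJ)/def2-SVP to ωB97X-D/def2-TZVP//B3LYP-D3(BJ)/def2-SVP, in electronic energy in the gas phase, raises the barrier, counted from the separated molecules, by 8.8 kcal/mol.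

Where does the step lead? The path ends with a reaction energy of -59.1 kcal/mol at ωB97M-V/def2-TZVP//B3LYP-D3(BJ)/def2-SVP in the gas phase, in electronic energy, between the minima at the two ends of the path. The same path carries a reaction energy of -63.8 kcal/mol at B3LYP-D3(BJ)/def2-SVP in the gas phase, in electronic energy, between the minima at the two ends of the path.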